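What does the step `C/[CH:9]=[CH:5]\N.C=[CH:3][NH2:6]>>C=[CH:3][C@@H:5](N)[C@@H:9](C)[NH2:6]` do to its bonds, what barrier does the calculation give it at two levels of theory, and what is to be allowed for on a next step of its class? C5 carries an amino group and C9 a methyl group, the two drawn cis across the double bond between them, while C3 carries N6 as its amino nitrogen and stands in a double bond to a methylene end. In this step, as in every member of its class, a carbon-carbon bond forms, a carbon-nitrogen bond forms, a carbon-nitrogen bond breaks and a carbon-carbon double bond becomes a single bond; the members are steps that start from two molecules, all from a public data set and recomputed here. Membership goes by the changing bonds and by which of them share an atom, not by what else the molecules bear; the largest member has 10 non-hydrogen atoms. Each of C5 and C9 also bears one hydrogen. That molecule is an aminopropene; the other, with one hydrogen on C3 and two on N6, is vinylamine. C5-C3 forms, C9-N6 forms, N6-C3 breaks and C5-C9 drops to a single bond. At the saddle point C5, C3, N6 and C9 form a ring of four atoms. The product is a diamine: C5 now bears a vinyl group, built from C3 and its methylene end, along with its amino group and hydrogen, and C9 bears N6 as a new amino group along with its methyl group and hydrogen. Both C5 and C9 are drawn as stereocentres in it. Counted from the separated molecules: electronic energies, gas phase, geometries from B3LYP-D3(BJ)/def2-SVP throughout. This step's barrier reads 59.4 kcal/mol at B3LYP-D3(BJ)/def2-SVP and 63.2 kcal/mol at ωB97M-V/def2-TZVP, a move by +3.8 kcal/mol. The class's own record, 217 steps computed alike: a median move of +3.7 kcal/mol, eight of ten from +2.1 kcal/mol to +5.5 kcal/mol: this step lies inside that span. For a next step of this class computed alike, add the class's median to its barrier at B3LYP-D3(BJ)/def2-SVP and allow 1.8 kcal/mol either way for the barrier at ωB97M-V/def2-TZVP: in the class itself that held for eight of ten or more of the steps. This step's own barriers, 59.4 kcal/mol at B3LYP-D3(BJ)/def2-SVP and 63.2 kcal/mol at ωB97M-V/def2-TZVP, differ by 3.8 kcal/mol; the class's median added gives a sum of 63.1 kcal/mol, 0.1 kcal/mol away: within the allowance. This step is one of the 217 steps counted.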